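Two bonds have to be made in `C1C[N+:7]([O-:6])=[CH:2]C1.CC(C)[C:9]#[C:8]C>>CC(C)[C:9]1=[C:8](C)[C@H:2]2CCC[N:7]2[O:6]1`, C2-C8 and O6-C9, and none is drawn as broken outright; C2-N7 drops to a single bond, and the triple bond C8-C9 ends as a double bond. The step drawn here, read from left to right, is a 1,3-dipolar cycloaddition of a nitrone to an alkyne. Partner A is `[O-:6][N+:7]1=[CH:2]CCC1`, which bears C2, O6 and N7, and partner B is `C[C:8]#[C:9]C(C)C`, which bears C8 and C9. In partner A, C2 carries one hydrogen and sits in a five-membered ring with N7, which bears the formal positive charge, while O6 bears the formal negative one. In partner B, C9 carries the isopropyl group and C8 the methyl group. The product keeps the old ring and gains a second one, made of C2, C8, C9, O6 and N7.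

Three things are open. What does the saddle point look like? Does either new bond stand further along there? How high is the climb?

The optimised saddle point has lengths of 2.21 Å for C2-C8 and 2.11 Å for O6-C9 at the transition state, and the reacting atoms there form a ring of five. For scale, the product end of the path has C2-C8 measuring 1.52 Å at the product end of the path and O6-C9 measuring 1.38 Å. Lengths leave the second question open, so bond orders come next. Here, the bond orders are of Wiberg's kind, in the IAO basis and the charges are IAO charges, at B3LYP-D3(BJ)/def2-SVP. C2-C8 has made 34% of its change in bond order at the transition state, and O6-C9 has made 30% of its change in bond order. C2-C8 and O6-C9 are about equally far along at the transition state, with a synchronicity of 0.94 at the transition state. On average the two forming bonds stand at 32% of their change in bond order at the transition state, and the saddle point is early. What of the bonds that lose order? The saddle point has a C2-N7 bond order of 1.36 at the transition state, a C8-C9 bond order of 2.42 and an O6-N7 bond order of 1.23. The path has a single stage.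

What happens to charge at the two ends of the new carbon-oxygen bond? O6 starts with a charge of -0.51 e on O6 at the reactant end of the path and reaches a charge of -0.44 e on O6 at the transition state. C9 starts with a charge of -0.06 e on C9 at the reactant end of the path and reaches a charge of 0.01 e on C9 at the transition state. And which pairing of frontier orbitals lies closer? The gap from the HOMO of partner B to the LUMO of partner A at B3LYP-D3(BJ)/def2-SVP, 6.3 eV, is smaller than the gap from the HOMO of partner A to the LUMO of partner B at B3LYP-D3(BJ)/def2-SVP, 7.0 eV.

The energies remain. Here, unless the sentence names something else, read every energy as electronic energy at PBE0-D3(BJ)/def2-SVP on geometries from B3LYP-D3(BJ)/def2-SVP in the gas phase and every barrier as measured from the complex of the two partners. To reach the saddle point, the calculation gives a barrier of 16.3 kcal/mol at PBE0-D3(BJ)/def2-SVP//B3LYP-D3(BJ)/def2-SVP in the gas phase, in electronic energy, above the complex of the two partners. Where does the step end? It closes with a -44.4 kcal/mol reaction energy at PBE0-D3(BJ)/def2-SVP//B3LYP-D3(BJ)/def2-SVP in the gas phase, in electronic energy, between the minima at the two ends of the path. On the same geometries the more reliable ωB97M-V/def2-TZVP gives this step a barrier of 20.8 kcal/mol and a reaction energy of -40.2 kcal/mol.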